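Which bonds have to be made and which broken, named by their atom labels, in `COC[NH2+:9][BH3-:4].[CH2:6]=[O:7]>>COC[NH:9][BH2:4].[CH3:6][OH:7]`? As drawn, from left to right, this step is a transfer of two hydrogens from an amine borane to a carbonyl group. The new bonds are H9-O7 and H4-C6, and the bonds that are gone are H9-N9 and B4-H4. On the left stands the amine borane `[BH3-:4][NH2+:9]COC`, with a formal positive charge on N9 and a formal negative charge on B4. N9 carries H9, one further hydrogen and a methoxymethyl group, while B4 carries H4 and two further hydrogens. Its partner `[CH2:6]=[O:7]` is formaldehyde, with two hydrogens on C6 and none on O7. On the right stands `[BH2:4][NH:9]COC`, a neutral aminoborane with no formal charge on N9 or B4, one hydrogen on N9 and two on B4. Beside it stands methanol, `[CH3:6][OH:7]`, in which C6-O7 drops to a single bond. The hydrogen H4, drawn on boron on the left, is bonded to carbon on the right; H9, drawn on nitrogen on the left, is bonded to oxygen on the right. Throughout this class two molecules become two others; the level is B3LYP-D3(BJ)/def2-SVP in the gas phase, for geometries and harmonic frequencies too; the two reaction energies told here are taken between the separate, relaxed molecules of the two sides, as the product side's energy less the reactant side's; each species counts as an ideal gas at 1 atm, 298.15 K. This step's reaction energy is -26.6 kcal/mol in electronic energy and -24.9 kcal/mol in free energy: a correction of +1.7 kcal/mol. This correction is made of +1.8 kcal/mol in zero-point energy and thermal enthalpy and -0.1 kcal/mol in the entropy term. For the 2,071 computed steps of whatever class in which two molecules become two others, the largest with 23 non-hydrogen atoms, the corrections have their median at +1.9 kcal/mol; +0.1 kcal/mol to +3.7 kcal/mol holds four in five; for a step whose class is not counted, that gives: electronic reaction energy plus 1.9 kcal/mol, margin 1.8 kcal/mol. A step run backwards has the opposite correction, though, so that estimate holds only for steps like those counted. For the 296 steps counted in this class alone the correction has a median of +2.2 kcal/mol and spans +1.1 kcal/mol to +2.9 kcal/mol in four cases of five; the step told here stands inside that range. On a further step of the class the estimate of the reaction energy in free energy is its electronic reaction energy plus 2.2 kcal/mol, give or take 1.1 kcal/mol, that range's farthest reach from its median; it is the correction's spread that the margin measures: how accurate the reaction energy is at this level is another matter. For this step the coarser estimate is -24.7 kcal/mol, the computed value -24.9 kcal/mol: 0.2 kcal/mol away, inside the coarser rule's margin of 1.8 kcal/mol. With the class known, -26.6 kcal/mol plus 2.2 kcal/mol comes to -24.4 kcal/mol, which leaves 0.5 kcal/mol to the computed -24.9 kcal/mol, inside the class's margin of 1.1 kcal/mol; the nearer estimate is the coarser one.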